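`COC[N:4]=[N+:3]=[N-:2].COC[CH:6]=[CH2:5]>>COC[N:4]1[N:3]=[N:2][CH2:5][C@H:6]1COC` Of the three nitrogen atoms of the azide group, is it the middle one, drawn with the positive formal charge, whose charge changes most on the way to the transition state?

The partners are `COC[N:4]=[N+:3]=[N-:2]`, an azide on a methoxymethyl group, and `COC[CH:6]=[CH2:5]`, a terminal alkene with a methoxymethyl substituent. The product `COC[N:4]1[N:3]=[N:2][CH2:5][C@H:6]1COC` holds a ring of five atoms. Two bonds form, N4-C6 and N2-C5.

For the azide and the alkene, at the reactant end of the path the two partners lie side by side in one complex.

The IAO charges on the labelled atoms, at B3LYP-D3(BJ)/def2-SVP, in e, each at the reactant end of the path, at the transition state and at the product end: N4 -0.31, -0.23, -0.12; N3 0.33, 0.18, -0.03; N2 -0.19, -0.17, -0.19; C6 -0.13, -0.10, -0.05; C5 -0.30, -0.30, -0.18.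

N3 is the middle nitrogen of the azide group, placed between the nitrogen that bears the methoxymethyl group and the terminal nitrogen, and in the calculation on the way to the transition state N3 has become more negative by 0.15 e: the largest such shift among the labelled atoms. In the product as drawn this atom has a formal charge of zero and is joined to its ring neighbour N2 by a double bond.

Of the whole shift in charge on the labelled atoms the larger part lies after the transition state.

Again reactant end, transition state, product end of the path: the Wiberg orders (IAO basis, at B3LYP-D3(BJ)/def2-SVP) of the bonds that change: N4-C6 0.00, 0.30, 0.96; N2-C5 0.00, 0.36, 0.99; N4-N3 1.53, 1.42, 1.15; C6-C5 1.96, 1.56, 0.99; N3-N2 2.31, 2.09, 1.82.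

A synchronicity of 1 would mean that the bonds that form or break (N4-C6 and N2-C5) have all gone through the same share of their change in bond order at the transition state; it is 0.92, and the bonds that only change their order are not counted in it.

N2-C5 joins the terminal nitrogen of the azide group to the unsubstituted methylene end of the alkene, and N2-C5 makes up 63% of the stretching of the two forming bonds in the transition state's imaginary mode (367i cm-1): the largest share.

The Wiberg orders of an atom's own changing bonds, summed at the reactant end of the path, then at the transition state, then at the product end: N3 (N4-N3 and N3-N2): 3.84, 3.51, 2.97, with a value at the transition state that is neither its lowest nor its highest by as much as 0.10.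

For the closure of this ring from the azide and the alkene the calculation gives a barrier in electronic energy above the separated molecules at ωB97M-V/def2-TZVP//B3LYP-D3(BJ)/def2-SVP in the gas phase that comes to 20.0 kcal/mol.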